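Let us put the step on the board as drawn: `c1ccc(N2CC[C:6](=[O+:3][O-:2])[CH2:8]C2)cc1>>c1ccc(N2CC[C:6]([O:3][OH:2])=[CH:8]C2)cc1`. The left side is a six-membered ring with a phenyl group on its nitrogen. In that ring, C6 carries the two-oxygen chain, with a formal plus charge on O3 and a formal minus charge on the end oxygen O2. Beside C6 we find the ring carbon C8, which bears H8 and a second hydrogen; its other neighbour is a ring methylene joined to the nitrogen. On the right, O3 and O2 are still attached to C6, the former H8 now sits on O2, and C8 keeps one hydrogen.

As drawn, from left to right, this step is a 1,4-shift of a hydrogen from the syn alkyl group of a carbonyl oxide to its end oxygen.

Reading across the drawing, we see that H8-C8 breaks and H8-O2 forms. C8-C6 rises to a double bond, and C6-O3 drops to a single bond. That leaves us with several open questions. Does the path pass through anything on the way, or is there one saddle point between the two ends? What do the two bonds to H8 look like there? How far has each of them come? Which way does charge move as H8 crosses? And how high is the climb?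

Taking the shape of the path to begin with, we find in the calculation that the path has a single stage. The optimised saddle point has 1.36 Å for H8-O2 and 1.35 Å for H8-C8 at the transition state. For scale, we can set beside these an H8-C8 distance of 1.10 Å at the reactant end of the path and an H8-O2 distance of 0.97 Å at the product end of the path.

Now for progress, and here charges are IAO charges and bond orders are Wiberg bond orders in the IAO basis. H8-C8 has covered 45% of the way to its product bond order at the transition state, and H8-O2 has covered 42% of the way to its product bond order. Putting those two side by side, at the transition state, H8-C8 and H8-O2 are about equally far along. What about the ring bond and the carbon-oxygen bond at this same point? We read a C8-C6 bond order of 1.30 at the transition state and a C6-O3 bond order of 1.33.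

Where between the two ends does this point lie? On that, this is a central transition state, and we also have a synchronicity of 0.96 at the transition state.

Let us follow the charge atom by atom. H8 carries 0.18 e on H8 at the reactant end of the path, then 0.24 e on H8 at the transition state. C8 carries -0.30 e on C8 at the reactant end of the path, then -0.37 e on C8 at the transition state. O2 carries -0.46 e on O2 at the reactant end of the path, then -0.40 e on O2 at the transition state.

That brings us to the energy, where unless the sentence names something else, read every energy as electronic energy at B3LYP-D3(BJ)/def2-SVP in the gas phase and every barrier as measured from the reactant at its lowest located minimum. The climb comes out as a barrier of 16.2 kcal/mol above the reactant at its lowest located minimum, in electronic energy at B3LYP-D3(BJ)/def2-SVP in the gas phase. Where does the step end? The calculation finds a -18.1 kcal/mol reaction energy between the reactant and the product, each at its lowest located minimum, in electronic energy at B3LYP-D3(BJ)/def2-SVP in the gas phase.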